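A: Let us begin with what the forecaster could see. It had the drawn reactant `[H]/N=[C:1](/[N:4]=[C:6](C)C)[O:9]C`, the drawn product `C[O:9][C:6](C)(C)[N:4]=[C:1]=N`, the list of bonds that change, and the method. It had no energy, no length and no bond order from the calculation.

B: And what do the drawings alone say?

A: O9 carries a methyl group and sits on C1. C1 is doubly bonded to a nitrogen that bears a hydrogen, and singly bonded to N4. N4 is doubly bonded to C6, which carries two methyl groups. In the product the methoxy group stands on C6. C1-O9 breaks and C6-O9 forms. C6-N4 drops to a single bond and C1-N4 rises to a double bond.

B: So the oxygen moves from one carbon to the other across N4. Which atoms make up the ring on the way?

A: O9, C1, N4 and C6, a ring of four atoms at the transition state.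

B: How did the forecaster reason toward a barrier?

A: The forecaster reasoned that the migrating oxygen would have to be partly bonded to both carbons at once in this tight ring. It expected such a shift to demand a great deal of energy, and it guessed a barrier of the kind that belongs to thermally difficult shifts of this type.

B: And the look of the transition state?

A: The forecaster thought that the product would lose the delocalisation of the reactant and should therefore lie above it in energy. From this it inferred that the transition state should lie past the midpoint, that is, late. It expected the forming bond to be the shorter of the two, and it expected both to be stretched beyond an ordinary carbon-oxygen single bond.

B: Then let us go to the geometry. Where does the new bond start and end?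

A: The end point is C6-O9 at 1.42 Å at the product end of the path. The optimised saddle point has C6-O9 at 1.89 Å at the transition state. On that distance, the forecast of 1.85 Å for C6-O9 came out 0.04 Å too short, which counts as a hit.

B: And the bond that is given up?

A: Its starting value is C1-O9 at 1.36 Å at the reactant end of the path, and the saddle point holds C1-O9 at 1.69 Å at the transition state. The forecast of 2.00 Å for C1-O9 came out 0.31 Å too long.

B: Side by side, then?

A: C6-O9 at the transition state, 1.89 Å, is longer than C1-O9, 1.69 Å. The forecast that the forming bond would be the shorter of the two does not hold.

B: Lengths are one measure. How far has the bonding itself come?

A: A convention is needed here: bond orders are Wiberg bond orders in the IAO basis and charges are IAO charges, at B3LYP-D3(BJ)/def2-SVP. In the calculation, C6-O9 stands at 44% of its change in bond order at the transition state, and C1-O9 stands at 46% of its change in bond order. The two bonds to N4 appear as C6-N4 with a bond order of 1.26 and C1-N4 with a bond order of 1.44.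

B: What of the average, and of the evenness of the changes?

A: The two forming and breaking bonds have made 45% of their change in bond order on average, with a synchronicity of 0.97 at the transition state. Also, the path runs in one stage.

B: Where does that place the saddle point along the path?

A: As to its position, the blind forecast that the transition state would be late does not hold: the transition state is central.

B: Does the oxygen change its charge on the way?

A: It starts with a charge of -0.33 e on O9 at the reactant end of the path and has a charge of -0.40 e on O9 at the transition state. C6 goes from a charge of 0.23 e on C6 at the reactant end of the path to a charge of 0.38 e on C6 at the transition state.

B: Now the energies. By which convention?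

A: For what comes now, energies are given in electronic energy at ωB97M-V/def2-TZVP//B3LYP-D3(BJ)/def2-SVP in the gas phase, unless something else is named, and a barrier is counted from the minimum at the reactant end of the path. The two ends of the path are separated by a reaction energy of 4.6 kcal/mol in electronic energy between the minima at the two ends of the path at ωB97M-V/def2-TZVP//B3LYP-D3(BJ)/def2-SVP in the gas phase.

B: And how high is the climb?

A: The calculation finds a 50.4 kcal/mol barrier in electronic energy above the minimum at the reactant end of the path at ωB97M-V/def2-TZVP//B3LYP-D3(BJ)/def2-SVP in the gas phase. Concerning this height, the blind forecast of 40.0 kcal/mol for the barrier in electronic energy above the minimum at the reactant end of the path at ωB97M-V/def2-TZVP//B3LYP-D3(BJ)/def2-SVP in the gas phase came out 10.4 kcal/mol too low.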